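What barrier stands in front of the step `O(c1c(/C=C/CCCCC)cc(-c2cc3ccc(CO)cc3cc2)c[c:9]1)C[CH:1]=[CH2:6]>>c1c(cc2ccc(cc2c1)-c1cc(c2[c:9](c1)[CH2:6][CH:1]CO2)/C=C/CCCCC)CO`? The reaction is a six-membered ring closure by an aryl radical onto an allyl group. In the reactant, C9 is the aryl carbon that carries the unpaired electron. Its ring neighbour bears the oxygen of the allyl group, whose chain runs through a methylene carbon to C1 and on to the terminal carbon C6. The other ring neighbour of that oxygen-bearing carbon holds the heptenyl chain, and the ring carbon meta to C9 holds a naphthyl group with a hydroxymethyl substituent. The drawn structures show one new bond, C6-C9, and no bond that breaks outright; C6-C1 turns into a single bond. In the product the unpaired electron stands on C1, and the new ring holds C9, the oxygen-bearing ring carbon, the oxygen, the methylene carbon, C1 and C6. Two questions open from these structures. How close do C6 and C9 come at the transition state? How much of the change in C6-C1 shows there? The computed structure has a C6-C9 distance of 2.32 Å at the transition state, set beside C6-C9 at 1.51 Å at the product end of the path. The alkene bond shows C6-C1 at 1.32 Å at the path's reactant end, set beside C6-C1 at 1.34 Å in the transition structure. The drawn single bond between these two atoms comes to a C6-C1 distance of 1.48 Å at the product end of the path. What does the step cost, and what does it give back? For the energies, gas-phase electronic energy is meant, measured from the minimum at the start of the path. The origin of both geometries and energies is the neural network potential OrbMol v2. This step has a barrier of 8.1 kcal/mol. On the balance of the whole step, the calculation yields a reaction energy that comes to -37.4 kcal/mol from start to end of the path. A single starting conformer underlies the barrier. The potential mimics ωB97M-V/def2-TZVPD.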